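Student: how much does the barrier for opening this four-membered ring depend on the level at which I quote it?

Start with the bonds. In `O=[C:3]1[CH:9]=[N:7][CH2:5]1` the ring is made of C3, C9, N7 and C5, and C3 carries the carbonyl oxygen. The bond C5-C3 breaks, and with it the ring opens. What remains is a chain. C3-C9 rises to a double bond. C9-N7 drops to a single bond. C5-N7 rises to a double bond. The product is `O=[C:3]=[CH:9][N:7]=[CH2:5]`, in which C5 is a methylene end and C3 holds two double bonds, one to oxygen and one to C9. No atom is added or removed, and only one molecule takes part. At the saddle point the reacting atoms form a ring of four atoms.

The saddle point and the minima on both sides of it were optimised at B3LYP-D3(BJ)/def2-SVP in the gas phase. The two other levels are single points on those same structures. That leaves the questions you are really asking. Which way does the barrier move when the level is changed, and by how much? And how high is it at each level?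

One convention is needed at this point: barriers are counted from the minimum at the reactant end of the path; unless something else is named they are given in electronic energy, in the gas phase, at B3LYP-D3(BJ)/def2-SVP.

Take the shifts, one level after the other. For the opening of this ring the calculation finds that, set against B3LYP-D3(BJ)/def2-SVP, M06-2X/def2-TZVP//B3LYP-D3(BJ)/def2-SVP raises the barrier, counted from the minimum at the reactant end of the path, by 3.9 kcal/mol, both in electronic energy in the gas phase. Going on to the next level, the calculation finds that, set against B3LYP-D3(BJ)/def2-SVP, ωB97M-V/def2-TZVP//B3LYP-D3(BJ)/def2-SVP raises the barrier, counted from the minimum at the reactant end of the path, by 4.4 kcal/mol, both in electronic energy in the gas phase.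

Now the barriers themselves, in the same order of levels. At the geometry's own level the calculation gives a 28.3 kcal/mol barrier in electronic energy above the minimum at the reactant end of the path at B3LYP-D3(BJ)/def2-SVP in the gas phase. The next level gives a 32.3 kcal/mol barrier in electronic energy above the minimum at the reactant end of the path at M06-2X/def2-TZVP//B3LYP-D3(BJ)/def2-SVP in the gas phase. The last of the three gives a 32.8 kcal/mol barrier in electronic energy above the minimum at the reactant end of the path at ωB97M-V/def2-TZVP//B3LYP-D3(BJ)/def2-SVP in the gas phase.

What about the energy between the two ends of the path? Here too each level has a number of its own. The calculation gives a reaction energy in electronic energy between the minima at the two ends of the path at B3LYP-D3(BJ)/def2-SVP in the gas phase that comes to -1.8 kcal/mol. Then comes a reaction energy in electronic energy between the minima at the two ends of the path at M06-2X/def2-TZVP//B3LYP-D3(BJ)/def2-SVP in the gas phase that comes to 0.2 kcal/mol. The remaining level yields a reaction energy in electronic energy between the minima at the two ends of the path at ωB97M-V/def2-TZVP//B3LYP-D3(BJ)/def2-SVP in the gas phase that comes to 3.0 kcal/mol.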